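What does this step build from its two reactants, and where does it stand in its class?

On the left, `N#Cc1cccc(-[c:11]2[n:9][n:5][cH:2][n:1][n:4]2)c1` has ring carbon C11 bearing a benzene ring, which carries a cyano group meta to the point of attachment, and ring carbon C2 bearing a hydrogen. Its partner `C[C:7]#[CH:6]` is propyne, with a methyl group on C7 and a hydrogen on C6. On the right stands one molecule, `C[C:7]1=[CH:6][C@@H:2]2[N:5]=[N:9][C@@:11]1(c1cccc(C#N)c1)[N:4]=[N:1]2`. The step drawn here, read from left to right, is a Diels-Alder reaction of an azine with an alkyne.

The azine ring has six members, two carbons and four nitrogens. Going round it from C11, the atoms are N9, N5, C2, N1 and N4, and two nitrogens separate C11 from C2 on either way round. Two bonds form. C11-C7 joins the ring carbon bearing the benzene ring to the alkyne carbon bearing the methyl group, and C2-C6 joins the two carbons bearing hydrogen. No bond breaks. C7-C6, a triple bond in propyne, is a double bond in the product. Each of C11-N9, C11-N4, N5-C2 and N1-C2 drops to a single bond. Each of N9-N5 and N4-N1 rises to a double bond. The product has C2 and C11 as bridgehead atoms, joined by three bridges of two atoms each: N5 and N9, N1 and N4, and C6 and C7.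

By reaction energy is meant the difference between the separate, relaxed molecules of the two sides; the energies are electronic, in the gas phase; both levels are run on one set of geometries, from B3LYP-D3(BJ)/def2-SVP. This step's reaction energy reads -26.6 kcal/mol at B3LYP/def2-SVP and -36.1 kcal/mol at B3LYP-D3(BJ)/def2-SVP; that is a shift of -9.5 kcal/mol. Among the 182 steps counted for this class, the shift has its median at -8.8 kcal/mol; -11.0 kcal/mol to -6.9 kcal/mol holds eight of ten; not among those counted, this step lies inside that span. For a further step of this class, the estimate of the reaction energy at B3LYP-D3(BJ)/def2-SVP is the value at B3LYP/def2-SVP less 8.8 kcal/mol; 2.2 kcal/mol is the margin (how far that span reaches from its median); that margin is on the change of level alone. Worked on this step, -26.6 kcal/mol less 8.8 kcal/mol makes -35.4 kcal/mol; the calculation at B3LYP-D3(BJ)/def2-SVP has -36.1 kcal/mol; the two values lie 0.7 kcal/mol apart, inside the margin; taken over unchanged, the value at B3LYP/def2-SVP would lie 9.5 kcal/mol from the one at B3LYP-D3(BJ)/def2-SVP.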